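Problem as set. Take the step `[H]/N=[C:9](/N)[O:2][CH:4]=[C:3]=C>>[H]/N=[C:9](/N)[C:3](=C)[CH:4]=[O:2]`, in which the reactant `[H]/N=[C:9](/N)[O:2][CH:4]=[C:3]=C` rearranges to the single product `[H]/N=[C:9](/N)[C:3](=C)[CH:4]=[O:2]`. How high is the barrier, and which of the two bonds C9-O2 and C9-C3 is further along at the transition state? The convention for the answer: what follows is electronic energy at B3LYP-D3/TZVP in the gas phase wherever nothing else is named, with each barrier counted from the reactant as the data set optimised it on its own. Bond orders and charges are ours, at B3LYP-D3(BJ)/def2-SVP on the geometries of the RGD1 data set; the energies are that set's own, at B3LYP-D3/TZVP; the set assigned the saddle point to this reaction with a trained classifier, and it reports no path followed from it at a DFT level. The data set lists this step in the opposite direction: the side told here as the reactant is the one that it lists as the product, and the barrier told here is counted from the data set's own energies of the saddle point and of that side.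

Solution, reading the structures to begin with. In the reactant C9 carries an imine nitrogen, an amino nitrogen and O2. O2 is bonded to C4, and C4 is doubly bonded to C3, the middle carbon of an allene whose other end is a methylene group. In the product C9 keeps both nitrogens but is bonded to C3. C4 is now an aldehyde carbon with O2 as its oxygen, and C3 keeps its double bond to the methylene end. So four bonds change: C9-O2 breaks, C9-C3 forms, C3-C4 drops to a single bond, and C4-O2 rises to a double bond. The reacting atoms C9, O2, C4 and C3 make up a ring of four atoms at the transition state. Neither nitrogen appears among the changing bonds.

What would one expect from the structures alone? The forecaster reasoned that a shift of C9 over the three atoms O2, C4 and C3 would need a compact four-centre transition state, and it expected such a shape to be costly. The forecaster thought two things should soften that cost. It reasoned that the two nitrogens on C9 would make the migrating carbon cation-like, and that the oxygen-bearing allenyl fragment could hold negative charge, so that the transition state might take on ion-pair character. The forecaster also argued that turning the allene into a conjugated enal should release energy, and it expected this pull to leave the new carbon-carbon bond long at the saddle point. It expected the breaking carbon-oxygen bond to be stretched while C9 bridged both ends of the span.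

Now the height of the climb. For this step the calculation gives a barrier of 52.5 kcal/mol in electronic energy at B3LYP-D3/TZVP in the gas phase (above the reactant as the data set optimised it on its own). On the barrier: the blind forecast of 32.0 kcal/mol for the barrier in electronic energy at B3LYP-D3/TZVP in the gas phase (above the reactant as the data set optimised it on its own) came out 20.5 kcal/mol too low. For the balance of the two sides the calculation gives a -27.5 kcal/mol reaction energy in electronic energy at B3LYP-D3/TZVP in the gas phase (between the molecules of the two sides, each as the data set optimised it on its own). The way back has a reverse barrier in electronic energy at B3LYP-D3/TZVP in the gas phase (above the product as the data set optimised it on its own) that comes to 80.0 kcal/mol.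

Next question: where does C9 stand between its two partners at the saddle point? The calculated geometry has C9-O2 at 1.99 Å and C9-C3 at 2.29 Å at the transition state. On the breaking bond: the forecast of 1.92 Å for C9-O2 came out 0.07 Å too short, which counts as a hit. On the forming bond: the forecast of 2.10 Å for C9-C3 came out 0.19 Å too short.

How far has each bond changed? A note on terms: bond orders are Wiberg bond orders in the IAO basis and charges are IAO charges, at B3LYP-D3(BJ)/def2-SVP on the data set's geometries. The calculation gives a bond order of 0.33 for C9-O2 at the transition state and a bond order of 0.25 for C9-C3. On the share of change: C9-O2 has made 66% of its change in bond order, and C9-C3 has made 25% of its change in bond order. For the two bonds of the span, the calculation gives a bond order of 1.43 for C3-C4 and a bond order of 1.44 for C4-O2. On the position of the saddle point: the two forming and breaking bonds have made 45% of their change in bond order on average, and the saddle point is central.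

How is the charge spread over the four-atom ring? The calculation gives C9 with a charge of 0.38 e at the transition state, O2 with a charge of -0.43 e and C3 with a charge of -0.22 e.

In short: a barrier of 52.5 kcal/mol in electronic energy at B3LYP-D3/TZVP in the gas phase (above the reactant as the data set optimised it on its own); C9-O2 further along than C9-C3 at the transition state.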